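The bonds to account for stand in this drawing: `COC(=O)[c:9]1c(=O)o[cH:3][cH:1][cH:7]1.C[C:4](CO)=[CH2:5]>>COC(=O)[C@:9]12C(=O)O[C@H:3]([CH:1]=[CH:7]1)[CH2:5][C@:4]2(C)CO`. C9-C4 forms and C3-C5 forms, two new bonds that join the ring of `COC(=O)[c:9]1[cH:7][cH:1][cH:3]oc1=O` to the alkene `[CH2:5]=[C:4](C)CO`. No bond is drawn as breaking. C4-C5 drops to a single bond, C9-C7 drops to a single bond, C1-C3 drops to a single bond, and C7-C1 rises to a double bond. What sits on these atoms can be read directly: C9 carries the ester group and is bonded to the ring carbonyl carbon, C3 is bonded to the ring oxygen, C4 carries the methyl and hydroxymethyl groups, and C5 is the methylene end.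

The step drawn here, read from left to right, is a Diels-Alder reaction of a 2-pyrone with an alkene.

A sceptic asks at once how high the barrier is, and then what that phrase means. Which energy is being quoted, and measured from what? One saddle point carries several numbers, and each has to be named before it can be trusted. For what comes next, unless something else is named, an energy here is an electronic energy at ωB97M-V/def2-TZVP on geometries from B3LYP-D3(BJ)/def2-SVP in the gas phase, and a barrier is counted from the separated molecules.

On that footing the saddle point presents a barrier of 15.8 kcal/mol in electronic energy above the separated molecules at ωB97M-V/def2-TZVP//B3LYP-D3(BJ)/def2-SVP in the gas phase. What happens to this number once the vibrations have their zero-point energy? The calculation arrives at a barrier of 17.7 kcal/mol in electronic energy with zero-point energy above the separated molecules at ωB97M-V/def2-TZVP//B3LYP-D3(BJ)/def2-SVP in the gas phase. And what does the step look like as an enthalpy? The saddle point then has a barrier of 16.7 kcal/mol in enthalpy above the separated molecules at ωB97M-V/def2-TZVP//B3LYP-D3(BJ)/def2-SVP in the gas phase. Does the geometry level, taken alone, tell the same tale about this move? Going from electronic energy to enthalpy at B3LYP-D3(BJ)/def2-SVP in the gas phase moves the barrier, counted from the separated molecules, by 0.9 kcal/mol, which counts as about the same.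

The next thing to know is the free energy. In that currency the step presents a barrier of 32.7 kcal/mol in free energy (harmonic, 1 atm) above the separated molecules at ωB97M-V/def2-TZVP//B3LYP-D3(BJ)/def2-SVP in the gas phase. How does the geometry level count the same passage? Going from electronic energy to free energy (harmonic, 1 atm) at B3LYP-D3(BJ)/def2-SVP in the gas phase raises the barrier, counted from the separated molecules, by 16.9 kcal/mol.

A free energy depends on how its softest vibrations are handled, so what is the treatment here? The treatment of low modes after Grimme places each vibration's entropy between that of a harmonic oscillator and that of a free rotor, closer to the rotor the softer the vibration is, and it leaves zero-point energy and enthalpy harmonic. With it, the calculation has a barrier of 32.6 kcal/mol in free energy (low modes after Grimme, 1 atm) above the separated molecules at ωB97M-V/def2-TZVP//B3LYP-D3(BJ)/def2-SVP in the gas phase.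

One choice remains open: which standard state is meant? Kept harmonic, the free energy comes to a barrier of 30.8 kcal/mol in free energy (harmonic, 1 M) above the separated molecules at ωB97M-V/def2-TZVP//B3LYP-D3(BJ)/def2-SVP in the gas phase. With the soft vibrations treated as above, the saddle point stands at a barrier of 30.7 kcal/mol in free energy (low modes after Grimme, 1 M) above the separated molecules at ωB97M-V/def2-TZVP//B3LYP-D3(BJ)/def2-SVP in the gas phase.

Where does the step lead? The path closes with a reaction energy of -20.2 kcal/mol in electronic energy between the minima at the two ends of the path at ωB97M-V/def2-TZVP//B3LYP-D3(BJ)/def2-SVP in the gas phase. The geometry level has a reaction energy of -12.4 kcal/mol in electronic energy between the minima at the two ends of the path at B3LYP-D3(BJ)/def2-SVP in the gas phase.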